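Notes to self on this pair, starting from the drawings. The ethyl member first: `CC[CH:5](CC)[CH2:3][S@+:2](C)[CH2-:8]>>C[S:2][CH3:8].CC[C:5](CC)=[CH2:3]`. In the reactant S2 carries a formal plus charge and three carbons: a methyl group, the negatively charged methylene C8, and the methylene C3. C3 is bonded to C5, and C5 holds H5 and two ethyl groups. The 2-furyl member is `[CH2-:8][S@@+:2](C)[CH2:3][CH:5](c1ccco1)c1ccco1`, with two 2-furyl rings on C5 in place of the two ethyl groups. Nothing else differs. The change therefore sits on C5, an atom that loses a bond. H5 moves from C5 to C8, so H5-C8 forms and H5-C5 breaks. C3-S2 breaks as well, and C5-C3 rises to a double bond. Both reactions release the same sulfide, `CSC`, plus an alkene that keeps the pair of groups on C5.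

The forecaster pictured C5 with a share of negative charge at the transition state. It reasoned that two 2-furyl rings would delocalize that charge, and that they would conjugate with the new double bond. The forecaster reasoned that H5 would be more acidic between the rings. It thought that ethyl groups would give no such help and would make H5 less willing to leave. Both effects should point the same way. The forecaster expected the 2-furyl member to have the lower barrier, and it guessed at the size of the gap as well.

For everything below, energies are given in electronic energy at ωB97M-V/def2-TZVP//B3LYP-D3(BJ)/def2-SVP in the gas phase and a barrier is counted from the reactant at its lowest located minimum, unless something else is named. The blind forecast that the 2-furyl member would have the lower barrier holds: the barrier in electronic energy above the reactant at its lowest located minimum at ωB97M-V/def2-TZVP//B3LYP-D3(BJ)/def2-SVP in the gas phase for the ethyl member, 19.8 kcal/mol, is higher than that for the 2-furyl member, 9.6 kcal/mol. On the size, the blind forecast of 5.0 kcal/mol for the gap by which the 2-furyl member would lie below the other, both barriers taken in electronic energy above the reactant at its lowest located minimum at ωB97M-V/def2-TZVP//B3LYP-D3(BJ)/def2-SVP in the gas phase, came out 5.2 kcal/mol too small. In the calculation, member to member, the barrier in electronic energy above the reactant at its lowest located minimum at ωB97M-V/def2-TZVP//B3LYP-D3(BJ)/def2-SVP in the gas phase of the ethyl member lies 10.2 kcal/mol above that of the 2-furyl member. The geometry level has its own pair of barriers: the barrier in electronic energy above the reactant at its lowest located minimum at B3LYP-D3(BJ)/def2-SVP in the gas phase for the ethyl member, 10.9 kcal/mol, is higher than that for the 2-furyl member, 4.0 kcal/mol.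

On to the transition states. For the bonds, the bond orders are of Wiberg's kind, in the IAO basis, at B3LYP-D3(BJ)/def2-SVP. The transition state is early in both members. The change sits on C5. The bond to ask about next is H5-C5, with H5-C8 at the other end of H5. The two members are about the same in the share of its change in bond order that H5-C8 has made and the share of its change in bond order that H5-C5 has made, all at the transition state. Around the moving hydrogen itself, at the transition state of the ethyl member, H5-C5 and H5-C8 are about equally far along, and H5-C5 and H5-C8 are about equally far along at the transition state of the 2-furyl member.

That leaves C3-S2, the bond to the departing sulfur. At the transition state of the ethyl member, C3-S2 is further along than H5-C8, and at the transition state of the ethyl member, C3-S2 is further along than H5-C5. Side by side, the share of its change in bond order that C3-S2 has made at the transition state of the 2-furyl member, 20%, is smaller than that at the transition state of the ethyl member, 45%. For the whole set of reacting bonds, the mean share of their change in bond order that the three forming and breaking bonds have made at the transition state of the ethyl member, 34%, is larger than that at the transition state of the 2-furyl member, 26%. As for evenness, the synchronicity at the transition state of the ethyl member, 0.83, is smaller than that at the transition state of the 2-furyl member, 0.90. The step ends at the separated products, and the reaction energy in electronic energy between the separate, relaxed molecules of the two sides at ωB97M-V/def2-TZVP//B3LYP-D3(BJ)/def2-SVP in the gas phase for the 2-furyl member, -35.6 kcal/mol, is lower than that for the ethyl member, -30.0 kcal/mol.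

And the barrier against the share of change in C3-S2?

In this pair the lower barrier in electronic energy above the reactant at its lowest located minimum at ωB97M-V/def2-TZVP//B3LYP-D3(BJ)/def2-SVP in the gas phase goes with the smaller share of its change in bond order that C3-S2 has made at the transition state.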